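The question is which bonds between the labelled atoms have to be made and broken in `C=C[C:3]([CH:9]=[CH2:8])=[O:5].C[C:7]1=[CH:6]C1>>C=C[C:3]1=[CH:9][CH2:8][C@@H:6]2C[C@:7]2(C)[O:5]1`, and what sits at the reacting atoms.

The step drawn here, read from left to right, is a hetero-Diels-Alder reaction of a heterodiene with an alkene.

Two bonds have to be made: C8-C6 forms and O5-C7 forms. None breaks outright. C3-O5 drops to a single bond, C8-C9 drops to a single bond and C6-C7 drops to a single bond, and C9-C3 rises to a double bond.

The heterodiene is `C=C[C:3](=[O:5])[CH:9]=[CH2:8]`, divinyl ketone. C3 is its carbonyl carbon, double-bonded to O5, and it carries two vinyl groups. The vinyl group made up of C9 and C8 completes the four-atom chain O5, C3, C9, C8; C9 bears one hydrogen and C8 is a methylene end. The other vinyl group stands on C3 as well, and no bond in it changes.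

The alkene is `C[C:7]1=[CH:6]C1`, methylcyclopropene. Its three-membered ring consists of C6, C7 and a ring methylene, with the double bond between C6 and C7. C7 bears the methyl group and C6 bears one hydrogen.

The product `C=C[C:3]1=[CH:9][CH2:8][C@@H:6]2C[C@:7]2(C)[O:5]1` holds a new six-membered ring of O5, C3, C9, C8, C6 and C7, fused to the cyclopropane ring along C6-C7. C7 now bears O5 beside its methyl group, C8 is a ring methylene joined to C6, and C3 keeps its vinyl group.

Gas phase, electronic energies, barriers from the separated molecules; the geometries come from B3LYP-D3(BJ)/def2-SVP. The path computed for this step runs through the exo saddle point, though the endo one is lower in energy.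

Between B3LYP-D3(BJ)/def2-SVP and ωB97M-V/def2-TZVP this step's barrier moves by +6.7 kcal/mol: from 7.5 kcal/mol to 14.2 kcal/mol.

For that change the class's median is +7.1 kcal/mol over 153 steps computed alike; eight of ten lie between +6.2 kcal/mol and +8.0 kcal/mol; this step lies inside that span.

For a next step of this class computed alike: add the class's median to the barrier at B3LYP-D3(BJ)/def2-SVP and allow for 0.9 kcal/mol: so near the sum came to the barrier at ωB97M-V/def2-TZVP in eight of ten or more of these steps.

For this step too the sum came within the allowance: 14.6 kcal/mol, 0.4 kcal/mol from its barrier at ωB97M-V/def2-TZVP.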